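Two bonds form and two break in `COC[CH2:3][OH:5].C[C:6](C)=[N:7]CC#N>>COC[CH:3]=[O:5].C[CH:6](C)[NH:7]CC#N`: H3-C6 and H5-N7 form, H3-C3 and O5-H5 break. The step drawn here, read from left to right, is an uncatalysed transfer of two hydrogens from an alcohol to an imine.

Read the drawing atom by atom. In `COC[CH2:3][OH:5]`, C3 carries H3 and stands next to a methylene that bears the methoxy group, and O5 carries H5. In `C[C:6](C)=[N:7]CC#N`, C6 carries two methyl groups and N7 carries the cyanomethyl group. H3 passes from C3 to C6, and H5 passes from O5 to N7. Both hydrogens leave the alcohol and both arrive on the imine. C3-O5 rises to a double bond, C6-N7 drops to a single bond, and the products are `COCC=O` and `CC(C)NCC#N`.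

How high is the saddle point between these two sides? The saddle point and the minima on both sides were optimised at B3LYP-D3(BJ)/def2-SVP, and every other level here is a single point on those structures. Energies are given in electronic energy at B3LYP-D3(BJ)/def2-SVP in the gas phase and a barrier is counted from the separated molecules, unless something else is named. For the step as drawn, the calculation finds a 19.3 kcal/mol barrier in electronic energy above the separated molecules at B3LYP-D3(BJ)/def2-SVP in the gas phase.

A barrier belongs to a level, and the same saddle point can be asked about at each level in turn. What does a single point with another basis set give? It returns a 21.9 kcal/mol barrier in electronic energy above the separated molecules at B3LYP-D3(BJ)/6-31G(d)//B3LYP-D3(BJ)/def2-SVP in the gas phase.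

And a single point with another functional and another basis set? That one yields a 29.0 kcal/mol barrier in electronic energy above the separated molecules at ωB97X-D/def2-TZVP//B3LYP-D3(BJ)/def2-SVP in the gas phase.

Now the two ends of the step. What energy separates the molecules on the left from those on the right? The calculation arrives at a reaction energy of -2.4 kcal/mol in electronic energy between the separate, relaxed molecules of the two sides at B3LYP-D3(BJ)/def2-SVP in the gas phase. Next comes a reaction energy of -2.3 kcal/mol in electronic energy between the separate, relaxed molecules of the two sides at B3LYP-D3(BJ)/6-31G(d)//B3LYP-D3(BJ)/def2-SVP in the gas phase. Then comes a reaction energy of -1.6 kcal/mol in electronic energy between the separate, relaxed molecules of the two sides at ωB97X-D/def2-TZVP//B3LYP-D3(BJ)/def2-SVP in the gas phase.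

How large is each shift in the barrier, taken against the level at which the structures were found? Take the single point with another basis set first. Set against B3LYP-D3(BJ)/def2-SVP, B3LYP-D3(BJ)/6-31G(d)//B3LYP-D3(BJ)/def2-SVP raises the barrier, counted from the separated molecules, by 2.6 kcal/mol; both barriers are in electronic energy in the gas phase. For the single point with another functional and another basis set, set against B3LYP-D3(BJ)/def2-SVP, ωB97X-D/def2-TZVP//B3LYP-D3(BJ)/def2-SVP raises the barrier, counted from the separated molecules, by 9.7 kcal/mol; both barriers are in electronic energy in the gas phase.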